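`[CH2:5]=[N+:4]=[N-:9].CC[CH:1]=[S:7]`

An ethyl group and one hydrogen sit on C1, the carbon of the thiocarbonyl group, in `[CH2:5]=[N+:4]=[N-:9].CC[CH:1]=[S:7]>>CC[C@H:1]1[N:9]=[N:4][CH2:5][S:7]1`. In the other reactant, C5 is a methylene end with two hydrogens, bonded to N4, and N9 is the terminal nitrogen, bonded to N4 alone. As drawn, from left to right, this step is a 1,3-dipolar cycloaddition of a diazo compound to a thiocarbonyl group. Partner A is `[CH2:5]=[N+:4]=[N-:9]`, which bears N4, C5 and N9, and partner B is `CC[CH:1]=[S:7]`, which bears C1 and S7. Two bonds form, C5-S7 and N9-C1, and `CC[C@H:1]1[N:9]=[N:4][CH2:5][S:7]1` is a five-membered ring. C5-N4 and S7-C1 each drop to a single bond.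

How long are the forming bonds at the transition state, and has one of them come further than the other? The forming bonds span 2.47 Å for C5-S7 and 2.29 Å for N9-C1 at the transition state; the closed ring has a C5-S7 distance of 1.84 Å at the product end of the path and an N9-C1 distance of 1.47 Å. How much bonding do these distances carry? Bond orders are Wiberg bond orders in the IAO basis and charges are IAO charges, at B3LYP-D3(BJ)/def2-SVP. The two new contacts carry C5-S7 with a bond order of 0.33 at the transition state and N9-C1 with a bond order of 0.30. Inside the partners stand C5-N4 with a bond order of 1.35, S7-C1 with a bond order of 1.59 and N4-N9 with a bond order of 2.28. At the transition state, C5-S7 and N9-C1 are about equally far along. Where between reactant and product does this structure lie? The two forming bonds have made 30% of their change in bond order on average at the transition state, and the transition state is early. Along the path the bonds change in one stage.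

Which partner gives up electrons, and which pairing of frontier orbitals has the narrower gap? Partner A has given up 0.15 e of charge at the transition state, and partner B has taken up 0.15 e of charge at the transition state. The gap from the HOMO of partner B to the LUMO of partner A at B3LYP-D3(BJ)/def2-SVP, 4.6 eV, is larger than the gap from the HOMO of partner A to the LUMO of partner B at B3LYP-D3(BJ)/def2-SVP, 4.0 eV.

What does bending each partner into shape cost, and how strongly do the distorted partners attract each other? Barriers are counted from the complex of the two partners; unless something else is named they are given in electronic energy, in the gas phase, at ωB97M-V/def2-TZVP//B3LYP-D3(BJ)/def2-SVP. The electronic distortion energy of partner A at B3LYP-D3(BJ)/def2-SVP in the gas phase, 13.1 kcal/mol, is larger than that of partner B, 4.3 kcal/mol. Set against that cost stands an electronic interaction energy of -16.6 kcal/mol between the two distorted partners at the transition state at B3LYP-D3(BJ)/def2-SVP in the gas phase.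

How high is the barrier? The calculation gives a 7.4 kcal/mol barrier in electronic energy above the complex of the two partners at ωB97M-V/def2-TZVP//B3LYP-D3(BJ)/def2-SVP in the gas phase. Where does the step end? The path closes with a reaction energy in electronic energy between the minima at the two ends of the path at ωB97M-V/def2-TZVP//B3LYP-D3(BJ)/def2-SVP in the gas phase that comes to -34.7 kcal/mol.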